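`[CH2:9]=[CH:3]CN(c1c(cc(c[c:1]1)C(N1CCOCC1)=O)Cl)C(=O)[C@@](C(F)(F)F)(C)O`

On the ring of the reactant, C1 carries the unpaired electron, and its neighbouring ring carbon bears a nitrogen that holds the allyl group, whose alkene joins C3 to C9: `[CH2:9]=[CH:3]CN(c1c(cc(c[c:1]1)C(N1CCOCC1)=O)Cl)C(=O)[C@@](C(F)(F)F)(C)O>>N1(CCOCC1)C(=O)c1c[c:1]2c(N(C(=O)[C@](O)(C)C(F)(F)F)C[C@H:3]2[CH2:9])c(Cl)c1`. The other ring neighbour of that nitrogen-bearing carbon carries a chlorine, and a morpholine amide stands further round the ring. The nitrogen is also part of an amide, whose carbonyl carbon is attached to a carbon bearing hydroxyl, methyl and trifluoromethyl groups. The drawing shows a closure of a five-membered ring by an aryl radical at an allyl group. The new bond C3-C1 forms, and C9-C3 becomes single. In the product the unpaired electron is drawn on C9.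

The forecaster reasoned that a sigma bond gained for an alkene pi bond would make the step strongly exothermic. It also reasoned that a less reactive alkyl radical would replace a highly reactive aryl radical, so the transition state should come early. The forecaster thought the main costs would lie in the tether and in twisting the allyl group toward the radical orbital. The forming bond should stay long at the saddle point, and the forecaster reasoned that the tether would keep it from being much longer.

The alkene bond appears as C9-C3 at 1.32 Å at the reactant end. The forming bond appears as C3-C1 at 2.26 Å in the transition state, and the alkene bond as C9-C3 at 1.35 Å in the transition structure. The forecast of 2.32 Å for C3-C1 lay 0.06 Å too long. The closed ring shows C3-C1 measuring 1.52 Å at the product end of the path, along with C9-C3 of length 1.48 Å at the product end.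

Now the energies: numbers mean gas-phase electronic energy, measured from the starting minimum. The geometries and energies were taken from OrbMol v2, a neural network potential. For the climb the calculation arrives at a barrier that comes to 7.9 kcal/mol. The blind guess of 6.0 kcal/mol for the barrier proved 1.9 kcal/mol too low. The whole step comes out with a reaction energy of -27.8 kcal/mol from one end of the path to the other. One starting conformer stands behind the barrier. The potential aims to copy ωB97M-V/def2-TZVPD.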